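How close do the radical carbon and the allyl group stand at the transition state of this ring closure, and what does reaching that arrangement cost?

The step as drawn is `C1CN(CCC1)c1nc([n+](c(N(C(NCCCC)=O)C[CH:2]=[CH2:6])[c:9]1)[O-])N>>C1N(c2[n+](c(nc(N3CCCCC3)[c:9]2[CH2:6][CH:2]1)N)[O-])C(NCCCC)=O`.

In kind, the step is a closure of a six-membered ring by an aryl radical at an allyl group.

In the reactant, the radical centre is C9, a ring carbon with no substituent of its own. One neighbour of C9 carries the urea nitrogen, which also bears the allyl group. The other neighbour carries the piperidine ring. The same aromatic ring holds an amino group and a positively charged nitrogen bonded to a negatively charged oxygen.

C6 is the terminal methylene carbon of the allyl group, and C2 is its inner carbon. As drawn, C6-C9 forms and no bond breaks. C6-C2 becomes a single bond, and the product carries its radical centre on C2. The new ring in the product is six-membered, and the urea nitrogen is one of its atoms.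

How far apart are C6 and C9 in the transition structure, and how much has the C6-C2 distance changed there? Between the reacting carbons the computation shows C6-C9 of length 2.26 Å at the saddle point, beside C6-C2 of length 1.35 Å at the transition state. For C6-C2, the comparison value is a C6-C2 distance of 1.32 Å at the reactant end. Completing the comparison come a C6-C9 distance of 1.51 Å in the path's last minimum and a C6-C2 distance of 1.49 Å at the product end.

What does this closure cost, and where does the step finish?

A neural network potential named OrbMol v2 gave energies and coordinates. Throughout, energies are gas-phase electronic energy, counted from the path's first minimum.

The closure requires a 5.0 kcal/mol barrier. The step finishes with a reaction energy of -35.3 kcal/mol, from the first minimum to the last. One starting conformer stands behind the barrier. The potential aims to copy ωB97M-V with def2-TZVPD.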